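In `CC[C:6](=[O:5])/[CH:2]=[CH:8]\[O:9][Si:4](C)(C)C>>CC/[C:6]([O:5][Si:4](C)(C)C)=[CH:2]/[CH:8]=[O:9]`, O5-Si4 forms. O9-Si4 breaks. The step drawn here, read from left to right, is a 1,5-shift of a silyl group between the two oxygens of a silyl enol ether of a 1,3-dicarbonyl compound.

The reactant is a neutral open chain with no formal charges. C6 is a ketone carbon: it carries the ethyl group, a double bond to O5 and a single bond to C2. C2 is a vinylic carbon with one hydrogen, joined by a double bond to C8, another vinylic carbon with one hydrogen. C8 carries O9, and O9 carries Si4, the silicon of a trimethylsilyl group. As drawn, C6 and O9 stand cis across the C2-C8 double bond. Three carbons, C6, C2 and C8, lie between the two oxygens. O5 has one bonded neighbour, C6, and O9 has two, C8 and Si4. C2 and C8 bear no substituent beyond their hydrogens and the atoms of the chain. Si4 keeps its three methyl groups across the step, and the ethyl group stays on C6.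

Four further bonds change. O5-C6 drops to a single bond, C6-C2 rises to a double bond, C2-C8 drops to a single bond, and C8-O9 rises to a double bond. The product is an aldehyde at C8 and carries its silyl enol ether at C6, where O5 now bears the trimethylsilyl group. As drawn, O5 stands cis to C8 across the C6-C2 double bond.

Barriers from the reactant at its lowest located minimum, in electronic energy, in the gas phase, on geometries optimised at B3LYP-D3(BJ)/def2-SVP. This step's barrier is 10.2 kcal/mol at B3LYP-D3(BJ)/def2-SVP and 11.7 kcal/mol at B3LYP-D3(BJ)/def2-TZVP: it moves by +1.5 kcal/mol. Of its class 96 steps are computed alike: for them that move has a median of +0.7 kcal/mol, and eight of ten lie between +0.2 kcal/mol and +1.4 kcal/mol: this step lies over the upper end of that span. For a next step of this class computed alike: add the class's median to the barrier at B3LYP-D3(BJ)/def2-SVP and allow for 0.7 kcal/mol: in eight of ten or more of these steps the sum lay that near the barrier at B3LYP-D3(BJ)/def2-TZVP. For this step the sum did not come within the allowance: 10.9 kcal/mol, 0.8 kcal/mol from its barrier at B3LYP-D3(BJ)/def2-TZVP; without the median added the miss is 1.5 kcal/mol; this step is one of the 96 steps counted.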